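`C[C:4]#[N+:9][C-:8](c1ccncc1)[CH:7]=[CH2:5]`

Start with what hangs on the reacting atoms. C4 carries a methyl group and is drawn with a triple bond to N9, which bears a formal plus charge. N9 is joined to C8, which bears a formal minus charge. C8 holds two things besides: a pyridine ring, attached at the carbon across from the ring nitrogen, and a vinyl group, with C7 double-bonded to the methylene end C5. So the chain runs C4, N9, C8, C7, C5, with a carbon at each end.

The step as drawn is `C[C:4]#[N+:9][C-:8](c1ccncc1)[CH:7]=[CH2:5]>>C[C:4]1=[N:9][C:8](c2ccncc2)=[CH:7][CH2:5]1`. The step drawn here, read from left to right, is a 1,5-electrocyclisation of a C-vinyl nitrile ylide.

Read the right-hand side atom by atom. C4-C5 forms, and this new bond joins the two ends of that chain. C8-C7 rises to a double bond, and C7-C5 drops to a single bond. C4-N9 is drawn triple on the left and double on the right. The formal charges are gone from the product as drawn. The product holds a five-membered ring with one nitrogen in it, and the pyridine ring and the methyl group are still attached to it.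

For a chemist planning to make this ring, three questions are open. How high is the barrier to the step? From which starting point is that height counted? And how far does the number move when the same structures go to another method?

Take the height. Before any figure, the terms: unless something else is named, an energy here is an electronic energy at ωB97M-V/def2-TZVP on geometries from B3LYP-D3(BJ)/def2-SVP in the gas phase, and a barrier is counted from the reactant at its lowest located minimum. The step then has a barrier of 9.1 kcal/mol in electronic energy above the reactant at its lowest located minimum at ωB97M-V/def2-TZVP//B3LYP-D3(BJ)/def2-SVP in the gas phase.

The starting point comes next. This is one molecule going to one molecule, so no pair of partners has to be brought together. The path has a minimum at its reactant end, and that minimum is a starting point of its own. Counted from there, the step has a barrier of 9.1 kcal/mol in electronic energy above the minimum at the reactant end of the path at ωB97M-V/def2-TZVP//B3LYP-D3(BJ)/def2-SVP in the gas phase.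

Now the method. With the saddle point and the minima on both sides kept as optimised at B3LYP-D3(BJ)/def2-SVP, the barrier in electronic energy above the reactant at its lowest located minimum in the gas phase comes to 11.8 kcal/mol at B3LYP-D3(BJ)/def2-SVP, 11.7 kcal/mol at ωB97X-D/def2-SVP, 11.0 kcal/mol at ωB97X-D/def2-TZVP and 9.1 kcal/mol at ωB97M-V/def2-TZVP. What does each swap do next to the method that gave the geometries? Set against B3LYP-D3(BJ)/def2-SVP, ωB97X-D/def2-SVP//B3LYP-D3(BJ)/def2-SVP moves the barrier, counted from the reactant at its lowest located minimum, by 0.1 kcal/mol, which counts as about the same, both in electronic energy in the gas phase. In the next pairing, set against B3LYP-D3(BJ)/def2-SVP, ωB97X-D/def2-TZVP//B3LYP-D3(BJ)/def2-SVP moves the barrier, counted from the reactant at its lowest located minimum, by 0.8 kcal/mol, which counts as about the same, both in electronic energy in the gas phase.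

Where does the step lead? The step ends with a reaction energy in electronic energy between the minima at the two ends of the path at ωB97M-V/def2-TZVP//B3LYP-D3(BJ)/def2-SVP in the gas phase that comes to -51.5 kcal/mol. The path also carries a reaction energy in electronic energy between the minima at the two ends of the path at B3LYP-D3(BJ)/def2-SVP in the gas phase that comes to -42.1 kcal/mol.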